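`CC(=O)/[CH:9]=[N+:8](/C)[O-:1].CC[C:3](C)=[CH2:2]`

The ring of reacting atoms at the saddle point has five members, O1, N8, C9, C3 and C2, and they belong to the step `CC(=O)/[CH:9]=[N+:8](/C)[O-:1].CC[C:3](C)=[CH2:2]>>CC[C@:3]1(C)[C@H:9](C(C)=O)[N:8](C)[O:1][CH2:2]1`. The step drawn here, read from left to right, is a 1,3-dipolar cycloaddition of a nitrone to an alkene.

In `CC(=O)/[CH:9]=[N+:8](/C)[O-:1]`, C9 is double-bonded to N8 and bears an acetyl group. N8 carries a methyl group and the formal positive charge, and O1 carries the formal negative charge. In `CC[C:3](C)=[CH2:2]`, C2 is a methylene end, and C3 carries a methyl group and an ethyl group. Two bonds form between these molecules: C9-C3 is one new bond, and O1-C2 is the other. C9-N8 drops to a single bond, and C3-C2 drops to a single bond. In `CC[C@:3]1(C)[C@H:9](C(C)=O)[N:8](C)[O:1][CH2:2]1`, C3 holds the methyl and ethyl groups, C9 holds the acetyl group, and N8 holds its methyl group. The transition state is endo and s-trans; in the s-trans form, the oxygen of the carbonyl group on C9 lies on the side of its bond to C9 away from the double bond C9-N8.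

The saddle point and the minima on both sides were optimised at B3LYP-D3(BJ)/def2-SVP. Every other level in this account is a single point on those geometries. How high is the barrier at the level of the geometry? What becomes of it when ωB97M-V/def2-TZVP takes the place of that level, and what when ωB97X-D/def2-SVP does? And what is the reaction energy at each of the three? The level is B3LYP-D3(BJ)/def2-SVP in the gas phase, the energies are given in electronic energy and a barrier is counted from the separated molecules, unless something else is named.

The shifts come ahead of the barriers themselves. Set against B3LYP-D3(BJ)/def2-SVP, ωB97M-V/def2-TZVP//B3LYP-D3(BJ)/def2-SVP raises the barrier, counted from the separated molecules, by 5.0 kcal/mol; both barriers are in electronic energy in the gas phase. The second single-point level is taken against the same reference: set against B3LYP-D3(BJ)/def2-SVP, ωB97X-D/def2-SVP//B3LYP-D3(BJ)/def2-SVP raises the barrier, counted from the separated molecules, by 2.1 kcal/mol; both barriers are in electronic energy in the gas phase. The barriers themselves stand in the same order of levels. On the geometries optimised at B3LYP-D3(BJ)/def2-SVP, the saddle point's and those of the minima on both sides, the barrier in electronic energy above the separated molecules in the gas phase comes to 13.2 kcal/mol at B3LYP-D3(BJ)/def2-SVP, 18.2 kcal/mol at ωB97M-V/def2-TZVP and 15.3 kcal/mol at ωB97X-D/def2-SVP.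

The remaining question concerns the two ends of the drawn step, the separate molecules on the left and the product on the right. The calculation arrives at a -23.6 kcal/mol reaction energy at B3LYP-D3(BJ)/def2-SVP in the gas phase, in electronic energy, between the separate, relaxed molecules of the two sides. One single point yields a -29.3 kcal/mol reaction energy at ωB97M-V/def2-TZVP//B3LYP-D3(BJ)/def2-SVP in the gas phase, in electronic energy, between the separate, relaxed molecules of the two sides. The other single point yields a -31.8 kcal/mol reaction energy at ωB97X-D/def2-SVP//B3LYP-D3(BJ)/def2-SVP in the gas phase, in electronic energy, between the separate, relaxed molecules of the two sides.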